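When a 4-pyridyl group takes the place of a hydroxymethyl group on one alkene carbon, what happens to the barrier and to the two bonds that must form? The 4-pyridyl reaction is drawn as `[CH2:3]=[S+:2][O-:5].C/[CH:7]=[CH:9]\c1ccncc1>>C[C@@H:7]1[O:5][S:2][CH2:3][C@@H:9]1c1ccncc1`, and its hydroxymethyl counterpart as `[CH2:3]=[S+:2][O-:5].C/[CH:7]=[CH:9]\CO>>C[C@@H:7]1[O:5][S:2][CH2:3][C@@H:9]1CO`. In both, the dipole `[CH2:3]=[S+:2][O-:5]` adds across the alkene: C3-C9 forms, O5-C7 forms, and a ring of five atoms closes. The group on C9 is all that differs. C9 gains a bond in this step, and the change therefore sits on a reacting atom. C7, the other alkene carbon, carries a methyl group in both members.

What has to be known before anything can be said? How high is each barrier? Does the change at C9 show up in the bond at C9, in the bond at C7, or in both?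

Barriers come first. Here the level is ωB97M-V/def2-TZVP//B3LYP-D3(BJ)/def2-SVP in the gas phase, energies are told in electronic energy and a barrier is measured from the separated molecules, save where something else is named. For this pair of alkenes, from the hydroxymethyl member to the 4-pyridyl member the barrier in electronic energy above the separated molecules at ωB97M-V/def2-TZVP//B3LYP-D3(BJ)/def2-SVP in the gas phase goes up by 2.3 kcal/mol, from 16.8 kcal/mol to 19.1 kcal/mol.

A barrier alone leaves the structures unseen, and the saddle points have to be inspected bond by bond. Start at the atom that carries the changed group: how long is C3-C9 at each transition state? C3-C9 at the transition state of the hydroxymethyl member, 2.18 Å, is shorter than that bond at the transition state of the 4-pyridyl member, 2.23 Å. Then the new bond at the other alkene carbon: how long is O5-C7? O5-C7 at the transition state of the hydroxymethyl member, 2.32 Å, is longer than that bond at the transition state of the 4-pyridyl member, 2.19 Å.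

Distances alone are weak evidence for a careful reader, who will also ask for bond orders. By bond order is meant the Wiberg bond order in the IAO basis, at B3LYP-D3(BJ)/def2-SVP. How far have the forming bonds come? The mean share of their change in bond order that the two forming bonds have made at the transition state of the hydroxymethyl member, 33%, and that at the transition state of the 4-pyridyl member, 35%, are about the same. How evenly do they share that change? The synchronicity at the transition state of the hydroxymethyl member, 0.83, is smaller than that at the transition state of the 4-pyridyl member, 0.94. Within the 4-pyridyl member, which of the two has come further? At the transition state of the 4-pyridyl member, C3-C9 and O5-C7 are about equally far along. Where do the saddle points stand on the path? The transition state is early in both members.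

Two checks remain. Where does each step end? The reaction energy in electronic energy between the separate, relaxed molecules of the two sides at ωB97M-V/def2-TZVP//B3LYP-D3(BJ)/def2-SVP in the gas phase for the hydroxymethyl member, -39.5 kcal/mol, is lower than that for the 4-pyridyl member, -38.2 kcal/mol. How much hangs on the method behind the barrier? The barrier in electronic energy above the separated molecules at B3LYP-D3(BJ)/def2-SVP in the gas phase for the hydroxymethyl member, 7.3 kcal/mol, and that for the 4-pyridyl member, 8.2 kcal/mol, are about the same.

Does the O5-C7 distance at the transition state go along with the barrier in this pair?

In this pair the lower barrier in electronic energy above the separated molecules at ωB97M-V/def2-TZVP//B3LYP-D3(BJ)/def2-SVP in the gas phase goes with the longer O5-C7 distance at the transition state.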